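How far along its path does the saddle point of this step lie, and how does that stand among steps of its kind?

Let us take it slowly and begin at the reactant end of the path, before any bond has started to change, where two molecules meet: `c1ccc(C[NH2+:8][BH3-:4])cc1.[CH2:6]=[O:9]>>c1ccc(C[NH:8][BH2:4])cc1.[CH3:6][OH:9]`. On the left stands the amine borane `[BH3-][NH2+]Cc1ccccc1`, and beside it the carbonyl compound `C=O`, which is formaldehyde. On the right stand `BNCc1ccccc1` and `CO`, the second of which is methanol. As drawn, from left to right, this step is a transfer of two hydrogens from an amine borane to a carbonyl group.

Now read the reacting atoms one at a time, the way you would go round a drawing with a pencil. In the amine borane, N8 carries a formal positive charge and B4 a formal negative charge, and a single bond joins them. B4 bears three hydrogens, and H4 is the one among them that moves. N8 bears two hydrogens, and H8 is the one of that pair that moves. N8 also bears the benzyl group, a methylene carbon that links it to a phenyl ring. Neither the methylene carbon nor the phenyl ring has a bond that changes in the drawing. In formaldehyde, a double bond joins C6 to O9. C6 carries two hydrogens and no other group, and O9 carries no further atom.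

Next, the bonds. Two bonds break, B4-H4 and H8-N8. Two bonds form, H4-C6 and H8-O9. Each of these four bonds involves H4 or H8: H4 moves from boron to carbon, and H8 moves from nitrogen to oxygen, in the same step. Notice that the two hydrogens start on neighbouring atoms and end on neighbouring atoms. C6-O9 drops to a single bond. Between B4 and N8 the drawing shows a single line on both sides of the arrow.

Finish at the product end. Boron now bears two hydrogens and nitrogen bears one, beside its benzyl group, and the formal charges are gone. In methanol, C6 carries three hydrogens, the former H4 among them, and O9 carries the former H8.

How far a bond has come means the share that it has made of its change in Wiberg bond order between the path's two ends; energies are electronic, at B3LYP-D3(BJ)/def2-SVP, in the gas phase, counted from the complex of the two partners. 6.8 kcal/mol up to the saddle point, -20.4 kcal/mol from end to end of the path. The saddle point in numbers: H8-O9 1.40 Å (bond order 0.26), H4-C6 1.38 Å (bond order 0.44), H8-N8 1.13 Å (bond order 0.62) and B4-H4 1.38 Å (bond order 0.50). 37%: so far, on the mean, the four forming and breaking bonds have come at the saddle point; over 235 steps of the class, computed alike, the median is 38%, and the middle eight tenths run from 34% to 40%: this step lies inside that span. Cut in two at their median reaction energy, -17.5 kcal/mol, these steps part so: the more downhill half has its saddle points at a median of 36%, the other half at 39%: in this class the bonds have come less far at the saddle points of the more downhill steps; this step is of the more downhill half. Three classes computed alike, in the order of their median reaction energies, each with that median and with the median of how far the bonds have come at its saddle points: a retro-Diels-Alder loss of carbon dioxide from the bicyclic adduct of a 2-pyrone and an alkyne, 372 steps: -53.4 kcal/mol, 39%; this step's class, 235 steps: -17.5 kcal/mol, 38%; a loss of carbon dioxide from a 1,3,4-oxadiazol-2(3H)-one to a nitrile imine, 98 steps: +38.4 kcal/mol, 69%. Eight of ten or more of the steps of this step's class keep within 4 points of its median; allow for as much on a next step of the class; less far the more downhill that next step is.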